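How high is the pass that this reaction has to cross, and what do the bonds that change look like at its top? Here is the reaction as drawn: `CS/C=[C:8](\[NH+:2]1CCCC1)[O-:6].[OH2:4]>>CS/C=[C:8](\[N:2]1CCCC1)[OH:6].[OH2:4]`. As drawn, from left to right, this step is a proton transfer step of an addition of a nitrogen nucleophile to a heterocumulene (the proton moves in the zwitterion over one relay molecule). Partner A is `CS/C=[C:8](/[O-:6])[NH+:2]1CCCC1`, which bears N2, H2, O6 and C8, and partner B is `[OH2:4]`, which bears H4 and O4.

Start with partner A and read it atom by atom. C8 carries N2 and O6, and it is double-bonded to a carbon with a methylthio group. The ring in partner A has five members. N2 carries H2 and the formal plus charge, while O6 carries the formal minus charge. Partner B brings O4 with H4 on it.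

What must change between the two sides? H2-N2 breaks and H2-O4 forms. O4-H4 breaks and O6-H4 forms. That makes two bonds forming and two breaking, all in the same step. On the product side N2 is neutral and O6 holds a hydrogen.

Now go to the transition state. How long is each of these bonds there? You find H2-O4 at 1.37 Å and O6-H4 at 1.08 Å and H2-N2 at 1.17 Å and O4-H4 at 1.39 Å at the transition state. Where did the breaking bonds start? The path begins with H2-N2 at 1.04 Å at the reactant end of the path and O4-H4 at 0.99 Å. And the forming bonds? The path closes with H2-O4 at 0.99 Å at the product end of the path and O6-H4 at 0.98 Å.

Lengths alone leave a question open: how far has each bond come? By bond order is meant the Wiberg bond order in the IAO basis, by charge the IAO charge, at B3LYP-D3(BJ)/ma-def2-SVP (with p functions on hydrogen). Take the bonds around H2: H2-N2 has made 35% of its change in bond order at the transition state, and H2-O4 has made 37% of its change in bond order. Now the bonds around H4: O4-H4 has made 68% of its change in bond order, and O6-H4 has made 71% of its change in bond order. Compare the two hydrogens and you can say this: at the transition state, O6-H4 is further along than H2-N2, and at the transition state, O4-H4 is further along than H2-O4.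

Where does that leave the saddle point between the two ends? On average the four forming and breaking bonds stand at 52% of their change in bond order at the transition state, and the transition state is central. What about the shape of the path? The path has a single stage, with a synchronicity of 0.79 at the transition state. Which partner gives up charge on the way? Partner A has given up 0.17 e of charge at the transition state, and partner B has taken up 0.17 e of charge at the transition state.

Time for energies. The setting, unless another is named: enthalpy, ωB97M-V/def2-TZVP//B3LYP-D3(BJ)/ma-def2-SVP (with p functions on hydrogen), a conductor-like polarizable continuum model of water, with a barrier measured from the separated molecules; the geometries were optimised in that medium too. What does it cost to bend each partner into shape? The electronic distortion energy of partner B at B3LYP-D3(BJ)/ma-def2-SVP (with p functions on hydrogen) in a conductor-like polarizable continuum model of water, 48.1 kcal/mol, is larger than that of partner A, 17.0 kcal/mol. How do those costs meet the contact between the partners? The 17.0 kcal/mol of electronic energy to distort partner A, the 48.1 kcal/mol of electronic energy to distort partner B and the electronic interaction energy of -57.7 kcal/mol between them add up to the barrier of 7.4 kcal/mol in electronic energy above the separated molecules at B3LYP-D3(BJ)/ma-def2-SVP (with p functions on hydrogen) in a conductor-like polarizable continuum model of water.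

So how high is the pass? The calculation gives a 6.6 kcal/mol barrier at ωB97M-V/def2-TZVP//B3LYP-D3(BJ)/ma-def2-SVP (with p functions on hydrogen) in a conductor-like polarizable continuum model of water, in enthalpy, above the separated molecules. And where does the step end? It closes with a -1.4 kcal/mol reaction energy at ωB97M-V/def2-TZVP//B3LYP-D3(BJ)/ma-def2-SVP (with p functions on hydrogen) in a conductor-like polarizable continuum model of water, in enthalpy, between the separate, relaxed molecules of the two sides.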